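`C(=O)(c1cn(CC)c2c(c1=O)c[c:5]([F:6])[c:7](-[n:8]1[cH:9]nc3[c:2]1[cH:4]ccc3)[c:1]2[F:3])O`

The part that moves is the single bond N8-C7, the only link between the ring systems of this molecule. Here is the whole structure: `C(=O)(c1cn(CC)c2c(c1=O)c[c:5]([F:6])[c:7](-[n:8]1[cH:9]nc3[c:2]1[cH:4]ccc3)[c:1]2[F:3])O`. The energies and structures stem from a neural network potential, OrbMol v2. On the nitrogen end of the bond sits a benzimidazole, attached through its ring nitrogen N8. On the carbon end sits the benzene ring of a quinolone, and C7 is a member of that ring. The quinolone also carries an ethyl group on its own ring nitrogen, a carboxylic acid and a ketone. Start and end have the same drawing, and no bond forms or breaks along the way. The motion is the passage of two joined aromatic rings through a common plane.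

Now read the flanks of the bond. Around N8-C7, C9 bears a hydrogen, C2 belongs to a fused ring, C1 bears a fluorine and C5 bears a fluorine. The hydrogen H4 stands on the ring carbon bonded to C2, H9 stands on C9, and the fluorines F3 and F6 stand on C1 and C5. Going through the plane brings C2 past C1 and C9 past C5.

The drawing leaves several things open. How far apart in twist do the ring systems stand at each end, and how much of that twist is left at the saddle point? How tight do the hydrogen and fluorine pairs get as they pass each other? Do the bond N8-C7 and the angle at N8 give way during the passage? What does the passage cost, and do its ends lie level?

Take the twist first. The twist of one ring against the other moves from about 60° through 2° at the saddle to about 60°, and the torsion angle C2-N8-C7-C5 is 180° at the saddle. Next come the contacts. At the saddle point, where C2 meets C1, H4···F3 is down to 1.93 Å. Where C9 passes C5, H9···F6 closes to 1.89 Å at the saddle point. Last comes the framework around the bond. The angle C2-N8-C7 goes from 127° before the turn to 135° in the transition structure and to 127° after the turn. N8-C7 passes from 1.40 Å through 1.43 Å at the saddle to 1.41 Å. The potential was trained to match ωB97M-V in def2-TZVPD.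

That leaves the energies along this path. Numbers mean gas-phase electronic energy, counted from the first minimum. The passage through the plane costs a 14.9 kcal/mol barrier. The path started from one starting conformer. The end lies at 0.2 kcal/mol against the start, which counts as level. Only this passage was computed, not the one that brings C2 past C5.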